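I start with what the forecaster could see, and what not. It had the drawn structures, the list of bonds that change, the method and the medium. It had no energy, no length, no bond order.

The reactant is `C[CH:6]1[C:2](O)=[N:9][C:8]1(C)C`. I read the ring: C6, C2, N9 and C8, four atoms as drawn. C2 bears the hydroxy group. C8 bears two methyl groups. C6 bears one methyl group and one hydrogen. The product is `C/[CH:6]=[C:2](\O)[N:9]=[C:8](C)C`, an open chain.

I go through the bonds. C8-C6 breaks. C6-C2 rises to a double bond. C2-N9 drops to a single bond. C8-N9 rises to a double bond. No bond forms. Good, the bookkeeping is closed.

Now the forecast. The forecaster pictured an electrocyclic opening in which C8-C6 stretches while the two ends twist. It reasoned that the small ring would push the opening along and so should bring the barrier down. It thought that the two methyl groups on C8 would let that carbon bear the character developing there. It argued that the hydroxy group on C2 would feed electron density toward C6 and should make the new double bond easy to build. The forecaster concluded that the barrier should lie below that of a plain carbocyclic ring. For the geometry, it expected the breaking bond to be stretched beyond a single bond but not yet parted. It judged that the twisting would be partly done and that the transition state would be central.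

On to the calculation. I take the geometry before anything else. The optimised reactant has C8-C6 at 1.58 Å at the reactant end of the path. At the saddle point I find C8-C6 at 2.23 Å at the transition state. The forecast of 2.15 Å for C8-C6 came out 0.08 Å too short, which counts as a hit. The saddle point carries a single imaginary frequency of 411i cm-1, and the path has a single stage.

Next question: how far have the electrons moved? A convention is needed here: the bond orders are of Wiberg's kind, in the IAO basis and the charges are IAO charges, at B3LYP-D3(BJ)/def2-SVP. The computed saddle point shows C8-C6 with a bond order of 0.47 at the transition state and C6-C2 with a bond order of 1.28. The two bonds to nitrogen come as C2-N9 with a bond order of 1.46 and C8-N9 with a bond order of 1.29.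

I check the charges at the two ends of the breaking bond. On one carbon I read C6 with a charge of -0.15 e at the reactant end of the path and then C6 with a charge of -0.24 e at the transition state. On its partner I read C8 with a charge of 0.17 e at the reactant end of the path and then C8 with a charge of 0.22 e at the transition state.

Where on the path does the saddle point stand? By bond order, C8-C6 stands at 54% of its change in bond order. On the position, the blind forecast that the transition state would be central holds: this is a central transition state.

Now the energies. I state the convention once: energies are given in electronic energy at ωB97M-V/def2-TZVP//B3LYP-D3(BJ)/def2-SVP in the gas phase, unless something else is named, and a barrier is counted from the minimum at the reactant end of the path. From ring to open chain the calculation gives a 4.0 kcal/mol reaction energy in electronic energy between the minima at the two ends of the path at ωB97M-V/def2-TZVP//B3LYP-D3(BJ)/def2-SVP in the gas phase.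

How high is the climb? I look at three methods on the same structures. One finds a 34.6 kcal/mol barrier in electronic energy above the minimum at the reactant end of the path at B3LYP-D3(BJ)/def2-SVP in the gas phase. A second finds a 38.7 kcal/mol barrier in electronic energy above the minimum at the reactant end of the path at M06-2X/def2-TZVP//B3LYP-D3(BJ)/def2-SVP in the gas phase. The third, the one I count by, finds a 39.1 kcal/mol barrier in electronic energy above the minimum at the reactant end of the path at ωB97M-V/def2-TZVP//B3LYP-D3(BJ)/def2-SVP in the gas phase. The blind forecast of 28.0 kcal/mol for the barrier in electronic energy above the minimum at the reactant end of the path at ωB97M-V/def2-TZVP//B3LYP-D3(BJ)/def2-SVP in the gas phase came out 11.1 kcal/mol too low.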